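In `CO[C@:5]12[CH:4]=[CH:6][C@H:1]([C:7](=O)[O:9]1)[C:2](C(F)(F)F)=[CH:11]2>>CO[c:5]1[cH:4][cH:6][cH:1][c:2](C(F)(F)F)[cH:11]1.O=[C:7]=[O:9]`, the bridgehead carbon C5 carries a methoxy group and the ring oxygen O9, while the other bridgehead, C1, carries one hydrogen and the carbonyl carbon C7; next to C1 stands C2 with a trifluoromethyl group.

The step drawn here, read from left to right, is a retro-Diels-Alder loss of carbon dioxide from the bicyclic adduct of a 2-pyrone and an alkyne.

The left side holds one molecule: a bicycle whose two bridgehead carbons are joined by three bridges of two atoms each, two of them alkene bridges and the third an ester bridge. The right side holds two molecules. One is carbon dioxide, made up of C7, O9 and the carbonyl oxygen of the ester bridge. The other is anisole with a trifluoromethyl group in the meta position. Its benzene ring is built from the two bridgeheads and the four alkene carbons, and C11 is the ring carbon between the methoxy-bearing C5 and the trifluoromethyl-bearing C2.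

Two bonds break, C1-C7 and C5-O9, and these are the two ends of the ester bridge. No new bond joins atoms that were apart on the left side. O9-C7, a single bond in the reactant, rises to a double bond in carbon dioxide. C1-C6, C1-C2, C4-C5 and C5-C11, all single bonds on the left, gain double-bond character in the benzene ring. C6-C4 and C2-C11, the two drawn carbon-carbon double bonds of the reactant, become bonds of that same ring.

Both reaction energies are taken between the separate, relaxed molecules of the two sides, the reactant side's energy being taken off the product side's; the class is one in which one molecule becomes two; geometries, harmonic frequencies and energies are all computed at B3LYP-D3(BJ)/def2-SVP in the gas phase; 298.15 K, every species an ideal gas at 1 atm. A correction of -13.2 kcal/mol leads from this step's reaction energy of -47.6 kcal/mol in electronic energy to -60.8 kcal/mol in free energy. -12.7 kcal/mol is the entropy term by itself: splitting one molecule into two trades vibration for translation and rotation; the remaining -0.5 kcal/mol of the correction comes from zero-point energy and thermal enthalpy. Class aside, over 8,144 computed steps in which one molecule becomes two, none larger than 24 non-hydrogen atoms, the median of the corrections is -15.1 kcal/mol and four in five fall between -17.1 kcal/mol and -13.3 kcal/mol; a step of an unknown class can go by this: take 15.1 kcal/mol off its electronic reaction energy, give or take 2.0 kcal/mol. That margin comes from the steps counted, most of which lose a small molecule, and does not hold for every class: many steps that split a molecule take off about 18 kcal/mol. In this one class 367 steps are counted: median correction -13.5 kcal/mol, four fifths of them between -14.4 kcal/mol and -12.9 kcal/mol; the step told here stands inside that range. The finer rule puts the reaction energy in free energy of a further step of the class at its electronic reaction energy less 13.5 kcal/mol, margin 0.9 kcal/mol, as far as that range reaches from the median; it is the correction's spread that the margin measures: how accurate the reaction energy is at this level is another matter. On this step the coarser rule gives -62.7 kcal/mol against -60.8 kcal/mol computed: 1.9 kcal/mol apart, inside the coarser rule's margin of 2.0 kcal/mol. By the class's median, -47.6 kcal/mol less 13.5 kcal/mol, the estimate for this step is -61.1 kcal/mol: a gap of 0.3 kcal/mol to the computed -60.8 kcal/mol, inside the class's margin of 0.9 kcal/mol; of the two the class's rule lands nearer.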